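What barrier does this step have in each of two calculations on one set of geometries, where does it stand among the steps of its class, and what is to be allowed on a next step of that class? In `CC(=O)[N:9]=[S@:8](c1ccccc1)[CH2:5][C:3](Cl)=[CH2:6]>>CC(=O)[N:9]([CH2:6][C:3](Cl)=[CH2:5])[S:8]c1ccccc1`, the sulfur S8 carries a phenyl ring and the methylene carbon C5 and is doubly bonded to N9, which bears an acetyl group; C5 is joined to C3, which bears a chlorine atom and a double bond to the terminal methylene carbon C6. The step drawn here, read from left to right, is a [2,3] rearrangement of an allyl sulfilimine to an N-allyl sulfenamide. S8 and N9 carry no formal charge as drawn, and S8 is drawn as a stereocentre. The new bond joins the other end of the chain to nitrogen: C6-N9 forms, and C5-S8 breaks. Within the chain, C3-C5 rises to a double bond and C6-C3 drops to a single bond. The link between sulfur and nitrogen, drawn double in the reactant, is drawn single in the product. New in the product `[CH2:5]=[C:3](Cl)[CH2:6][N:9]([S:8]c1ccccc1)C(C)=O` is a nitrogen N9 bonded to the acetyl group, to S8 and to the methylene carbon C6; S8 now bears N9 and the phenyl ring, and C5 is the terminal methylene on C3. Both barriers are electronic energies in the gas phase, counted from the reactant at its lowest located minimum, on geometries from B3LYP-D3(BJ)/def2-SVP. At B3LYP/def2-SVP this step's barrier is 13.6 kcal/mol, at B3LYP-D3(BJ)/def2-SVP 12.0 kcal/mol: a move by -1.6 kcal/mol. Computed alike, 70 steps of its class show a median move of -2.0 kcal/mol; eight of ten of those steps lie between -3.3 kcal/mol and -0.8 kcal/mol: this step lies inside that span. For a next step of this class computed alike, add the class's median to its barrier at B3LYP/def2-SVP and allow 1.3 kcal/mol either way for the barrier at B3LYP-D3(BJ)/def2-SVP: it held in eight of ten or more of these steps. Before anything is added, this step's two barriers stand 1.6 kcal/mol apart; the class's median added gives a sum of 11.6 kcal/mol, 0.4 kcal/mol away: within the allowance. This step is one of the 70 steps counted. With the geometries unchanged, a better level, ωB97M-V/def2-TZVP, gives this step a barrier of 21.6 kcal/mol.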